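In `c1cc[n:2]cc1.Clc1ccc([C:6](=[O:8])[O:7][OH:1])cc1>>c1cc[n+:2]([O-:1])cc1.Clc1ccc([C:6]([OH:8])=[O:7])cc1`, the reacting nitrogen N2 is a ring atom of `c1cc[n:2]cc1` and has two ring carbons as neighbours. In `[O:8]=[C:6]([O:7][OH:1])c1ccc(Cl)cc1`, the terminal oxygen O1 carries H1 and is bonded to O7. O7 is bonded to the carbonyl carbon C6, which also bears O8 and a para-chlorophenyl ring. The step drawn here, read from left to right, is an oxidation of a pyridine at nitrogen to its N-oxide by a peracid. As drawn, N2-O1 and H1-O8 form, while O1-H1 and O1-O7 break. In the acid on the right, C6-O8 drops to a single bond and O7-C6 rises to a double bond.

The forecaster reasoned that the lone pair on N2 would act as the nucleophile and that O1 would be the electrophile. It reasoned that formation of N2-O1 would be coupled to cleavage of the weak O1-O7 bond. The forecaster expected H1 to stay on O1 until that oxygen had acquired negative charge, so N2-O1 should change before O1-H1. The forecaster pictured a path in two stages through one saddle: first the oxygen transfer, then the migration of H1 to O8. The forecaster judged that a strongly exothermic step would push the transition state toward the reactant side, but that a moderately weak nucleophile would keep the barrier from vanishing. The forecaster concluded that these two effects would place the transition state in the central region and would also fix the height of the barrier.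

Turning to the calculation, what follows is electronic energy at B3LYP-D3(BJ)/def2-SVP in the gas phase wherever nothing else is named, with each barrier counted from the complex of the two partners. By bond order is meant the Wiberg bond order in the IAO basis. Where on the path does the transition state lie? The transition state comes at 41% of the stretch of the path in which the bonds change. The blind forecast that the transition state would be central does not hold: the four forming and breaking bonds have made 27% of their change in bond order at the transition state, on average: by that measure (under 40% early, over 60% late) it is early; where it lies on the way, in per cent of the stretch, is another measure. Around O1, at the transition state, N2-O1 is less advanced than O1-O7. The transition state carries a 29.5 kcal/mol barrier in electronic energy above the complex of the two partners at ωB97M-V/def2-TZVP//B3LYP-D3(BJ)/def2-SVP in the gas phase. Beside it stands a 24.2 kcal/mol barrier in electronic energy above the complex of the two partners at B3LYP-D3(BJ)/def2-SVP in the gas phase. The blind forecast of 16.0 kcal/mol for the barrier in electronic energy above the complex of the two partners at B3LYP-D3(BJ)/def2-SVP in the gas phase came out 8.2 kcal/mol too low.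

Do the four bonds change together or one after the other? The blind forecast that the path would run in two stages does not hold: along the path the bonds change in one stage. The bonds to look at next are N2-O1 and O1-O7: 51% into the stretch of the path in which the bonds change, the electronic energy at B3LYP-D3(BJ)/def2-SVP in the gas phase stands at 23.5 kcal/mol above the complex of the two partners; N2-O1 is 1.74 Å long (bond order 0.59), H1-O8 is 1.60 Å long (0.18), O1-H1 is 1.02 Å long (0.68), O1-O7 is 1.96 Å long (0.35). Bond by bond along the stretch, O1-O7 reaches half of its change at 38% of the stretch of the path in which the bonds change, and N2-O1 reaches half of its change at 54% of that stretch. On the sequence at O1, the blind forecast that N2-O1 would change before O1-H1 along the path holds: along the path N2-O1 changes before O1-H1. Along the path O1-H1 lags behind O1-O7, and O1-H1 reaches half of its change at 90% of the stretch of the path in which the bonds change. H1 is the atom to look at in the next point, with its bonds to O1 and O8: 99% into the stretch of the path in which the bonds change, the electronic energy at B3LYP-D3(BJ)/def2-SVP in the gas phase stands at 7.4 kcal/mol below the complex of the two partners; N2-O1 is 1.35 Å long (bond order 1.14), H1-O8 is 1.09 Å long (0.62), O1-H1 is 1.48 Å long (0.23), O1-O7 is 2.31 Å long (0.02). The point at 99% of that stretch is not the path's end: its energy stands 23.2 kcal/mol above the minimum at the product end of the path. The calculation finds a reaction energy in electronic energy between the minima at the two ends of the path at B3LYP-D3(BJ)/def2-SVP in the gas phase that comes to -30.6 kcal/mol.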